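`CO[C:9]1=[N:1][C@@H:3](c2c(F)c(F)c(F)c(F)c2F)[CH2:7]1`

Reading the drawing: C9 bears the methoxy group, C3 bears the pentafluorophenyl ring and one hydrogen, and C7 is a bare methylene with two hydrogens. N1 carries no group at all. C3 is also a stereocentre as drawn.

The reactant `COC1=N[C@@H](c2c(F)c(F)c(F)c(F)c2F)C1` is a four-membered ring of one nitrogen and three carbons. Going round it with labels, as in `CO[C:9]1=[N:1][C@@H:3](c2c(F)c(F)c(F)c(F)c2F)[CH2:7]1`, the order is N1, C3, C7, C9, and then back to N1. So the methoxy group and the aryl ring stand on two different ring carbons, with N1 between them on one side and C7 between them on the other. The molecule is neutral, with no formal charges, and the product is neutral as well. The two are isomers.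

The whole change, `CO[C:9]1=[N:1][C@@H:3](c2c(F)c(F)c(F)c(F)c2F)[CH2:7]1>>CO[C:9](/[N:1]=[CH:3]/c1c(F)c(F)c(F)c(F)c1F)=[CH2:7]`, comes down to this: C7-C3 breaks and the ring opens there, while in the same step C7-C9 rises to a double bond, N1-C3 rises to a double bond, and C9-N1 drops to a single bond.

The product `[CH2:7]=[C:9](/[N:1]=[CH:3]/c1c(F)c(F)c(F)c(F)c1F)OC` is an open chain, and its backbone runs C7, C9, N1, C3. It has two double bonds, one between carbons and one between carbon and nitrogen, joined through a single bond. C7 has become the terminal methylene and keeps both its hydrogens. The methoxy group stays on C9. The aryl ring and the hydrogen stay on C3, which is no longer a stereocentre. No hydrogen and no group changes its atom; what changes is the bonding in the backbone.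

As drawn, this reaction is a four-electron ring opening of a 1-azetine; a card of that class is counted over 41 such reactions that we have computed ourselves, each with a path that joins its two ends; all of them are computed here along the path that forms the new carbon-nitrogen double bond in the (E) form, and start from a 2-methoxy-1-azetine with a group at position 4; of this reaction the same holds, and the card was counted without it. The level is ωB97M-V/def2-TZVP//B3LYP-D3(BJ)/def2-SVP in the gas phase, the energies are electronic, and a barrier counts from the minimum at the reactant end of the path. The card's median barrier, 34.8 kcal/mol, serves as the estimate for this reaction; eight of ten of the card's barriers lie between 27.7 kcal/mol and 38.9 kcal/mol. How far such an estimate carries, the members show: left out in turn and given the median of the others, they are missed by 2.9 kcal/mol on the mean; for 54% of them the estimate lies within two kcal/mol. Computed for this reaction itself, the barrier is 37.2 kcal/mol. This barrier lies inside the span in which eight of ten of the card's barriers lie. The estimate missed by 2.4 kcal/mol, too low; that is about as large as the card's mean error of 2.9 kcal/mol. At the saddle point, for C7-C3 eight of ten of the card's reactions have 2.12 Å to 2.17 Å; their median, the estimate, is 2.16 Å, and the calculation gives 2.17 Å, 0.01 Å from it. The saddle point is central, judged by how far the bond changes have come.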